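The bonds to be made and broken can be read from the drawn step, `CC(=O)OCc1c[cH:10][cH:11][cH:9][c:4]1[O:6][CH2:5][CH:3]=[CH2:2]>>CC(=O)OCC1=C[CH:10]=[CH:11][C@@H:9]([CH2:2][CH:3]=[CH2:5])[C:4]1=[O:6]`: C9-C2 forms and O6-C5 breaks. As drawn, from left to right, this step is a Claisen-type [3,3]-sigmatropic rearrangement of an allyl vinyl or allyl aryl ether, sulfide or amine.

Read the two ends. On the left, O6 joins the ring carbon C4 to the allyl chain C5, C3, C2, and C9 is the ring carbon beside C4 that carries a hydrogen. On the right, C9 holds that hydrogen and the allyl chain, attached through C2, and O6 is a ketone oxygen on C4. In the allyl chain, C5-C3 rises to a double bond and C3-C2 drops to a single bond. C4-O6 rises to a double bond. In the carbon ring, C9-C4 drops to a single bond, C9-C11 drops to a single bond and C11-C10 rises to a double bond. At the saddle point, the six atoms of the ring in which the bonds form and break lie roughly as in the boat form of cyclohexane.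

How high is the climb to that saddle point? And which number earns the name barrier, when one saddle point can be quoted in several kinds of energy, at several levels and in several media?

Unless something else is named, an energy here is an electronic energy at ωB97M-V/def2-TZVP on geometries from B3LYP-D3(BJ)/def2-SVP in the gas phase, and a barrier is counted from the reactant at its lowest located minimum. The bare electronic energy comes first, and the calculation arrives at a barrier in electronic energy above the reactant at its lowest located minimum at ωB97M-V/def2-TZVP//B3LYP-D3(BJ)/def2-SVP in the gas phase that comes to 43.8 kcal/mol.

What happens once the vibrations count at their zero point? Here the step has a barrier in electronic energy with zero-point energy above the reactant at its lowest located minimum at ωB97M-V/def2-TZVP//B3LYP-D3(BJ)/def2-SVP in the gas phase that comes to 42.2 kcal/mol.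

The enthalpy of activation is the heat taken up at constant pressure in going from the reactant to the transition state. For this step the computed value is a barrier in enthalpy above the reactant at its lowest located minimum at ωB97M-V/def2-TZVP//B3LYP-D3(BJ)/def2-SVP in the gas phase that comes to 41.8 kcal/mol.

What does free energy say? The harmonic treatment yields a barrier in free energy (harmonic, 1 atm) above the reactant at its lowest located minimum at ωB97M-V/def2-TZVP//B3LYP-D3(BJ)/def2-SVP in the gas phase that comes to 43.3 kcal/mol. A change of standard state brings a barrier in free energy (harmonic, 1 M) above the reactant at its lowest located minimum at ωB97M-V/def2-TZVP//B3LYP-D3(BJ)/def2-SVP in the gas phase that comes to 43.3 kcal/mol.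

And the low modes? Handled after Grimme, they yield a barrier in free energy (low modes after Grimme, 1 atm) above the reactant at its lowest located minimum at ωB97M-V/def2-TZVP//B3LYP-D3(BJ)/def2-SVP in the gas phase that comes to 42.9 kcal/mol. With the standard state changed once more, the step has a barrier in free energy (low modes after Grimme, 1 M) above the reactant at its lowest located minimum at ωB97M-V/def2-TZVP//B3LYP-D3(BJ)/def2-SVP in the gas phase that comes to 42.9 kcal/mol.

What does the method contribute, on unchanged geometries? The barrier in electronic energy above the reactant at its lowest located minimum in the gas phase, always with the saddle point and the minima on both sides as optimised at B3LYP-D3(BJ)/def2-SVP, comes to 35.9 kcal/mol at B3LYP-D3(BJ)/def2-SVP, 39.3 kcal/mol at B3LYP/6-31G(d), 43.2 kcal/mol at M06-2X/6-311+G(d,p), 44.9 kcal/mol at M06-2X/def2-TZVP and 43.8 kcal/mol at ωB97M-V/def2-TZVP.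

How far does each method stand from the geometry's own level? Each needs its own entry. Set against B3LYP-D3(BJ)/def2-SVP, B3LYP/6-31G(d)//B3LYP-D3(BJ)/def2-SVP raises the barrier, counted from the reactant at its lowest located minimum, by 3.4 kcal/mol, both in electronic energy in the gas phase. Then there is one functional on two basis sets: set against B3LYP-D3(BJ)/def2-SVP, M06-2X/6-311+G(d,p)//B3LYP-D3(BJ)/def2-SVP raises the barrier, counted from the reactant at its lowest located minimum, by 7.3 kcal/mol, both in electronic energy in the gas phase, and set against B3LYP-D3(BJ)/def2-SVP, M06-2X/def2-TZVP//B3LYP-D3(BJ)/def2-SVP raises the barrier, counted from the reactant at its lowest located minimum, by 9.0 kcal/mol, both in electronic energy in the gas phase.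

Does a continuum around the molecule move the saddle point relative to the reactant? The calculation has two solvents, each in two models. For the first, going from the gas phase to a conductor-like polarizable continuum model of acetonitrile at B3LYP-D3(BJ)/def2-SVP, in electronic energy, moves the barrier, counted from the reactant at its lowest located minimum, by 0.8 kcal/mol, which counts as about the same, and going from the gas phase to the SMD (solvation model based on density) continuum model of acetonitrile at B3LYP-D3(BJ)/def2-SVP, in electronic energy, moves the barrier, counted from the reactant at its lowest located minimum, by 0.1 kcal/mol, which counts as about the same. For the second, going from the gas phase to a conductor-like polarizable continuum model of toluene at B3LYP-D3(BJ)/def2-SVP, in electronic energy, moves the barrier, counted from the reactant at its lowest located minimum, by 0.4 kcal/mol, which counts as about the same, and going from the gas phase to the SMD (solvation model based on density) continuum model of toluene at B3LYP-D3(BJ)/def2-SVP, in electronic energy, moves the barrier, counted from the reactant at its lowest located minimum, by 0.1 kcal/mol, which counts as about the same.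

Where does the step lead? It ends with an 8.5 kcal/mol reaction energy in electronic energy between the minima at the two ends of the path at ωB97M-V/def2-TZVP//B3LYP-D3(BJ)/def2-SVP in the gas phase. The geometry's own level has a 10.4 kcal/mol reaction energy in electronic energy between the minima at the two ends of the path at B3LYP-D3(BJ)/def2-SVP in the gas phase.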